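What do the drawn structures tell before any energy is asked for? The diene `[CH2:5]=[CH:3]/[CH:9]=[CH:1]/Cl` carries a chlorine on C1, while its other end, C5, is a plain methylene end. The partner `O=C1CC[CH:6]=[C:4]1Br` is a five-membered ring. Its double bond C6-C4 has a bromine on C4, and C4 also stands next to the carbonyl carbon; C6 bears a hydrogen and is linked to a ring methylene group. In the product `O=C1CC[C@H:6]2[CH2:5][CH:3]=[CH:9][C@H:1](Cl)[C@@:4]12Br`, C5-C6 and C1-C4 are new bonds, so a second ring is fused onto the one already there. C3-C9 rises to a double bond. C5-C3, C9-C1 and C6-C4 each drop to a single bond. The reacting atoms form a ring of six at the transition state, and its shape is exo.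

How high is the barrier, then? A sceptic asks back: in which kind of energy, from which starting point, with which method? The convention has to be fixed before anything else: the level is ωB97M-V/def2-TZVP//B3LYP-D3(BJ)/def2-SVP in the gas phase and the energies are given in electronic energy, unless something else is named; a barrier is counted from the separated molecules. Under that convention the saddle point stands at a barrier in electronic energy above the separated molecules at ωB97M-V/def2-TZVP//B3LYP-D3(BJ)/def2-SVP in the gas phase that comes to 21.5 kcal/mol.

From where else can the count begin? The two partners form a complex on the way in, and from that starting point the computed structures yield a barrier in electronic energy above the complex of the two partners at ωB97M-V/def2-TZVP//B3LYP-D3(BJ)/def2-SVP in the gas phase that comes to 24.8 kcal/mol. How far apart do the two starting points lie at the level of the geometry itself? There, counted from the complex of the two partners the barrier in electronic energy at B3LYP-D3(BJ)/def2-SVP in the gas phase is 5.3 kcal/mol higher than counted from the separated molecules. One caution: in a basis of this size each partner borrows the other's basis functions once the two are close, which lowers the complex and the transition state by a few kcal/mol against the separated molecules (basis-set superposition).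

What do the same geometries give with other methods? Side by side, the barrier in electronic energy above the separated molecules in the gas phase, always with the saddle point and the minima on both sides as optimised at B3LYP-D3(BJ)/def2-SVP, comes to 13.9 kcal/mol at B3LYP-D3(BJ)/def2-SVP, 14.6 kcal/mol at B3LYP-D3(BJ)/6-31G(d), 23.1 kcal/mol at ωB97X-D/def2-TZVP and 21.5 kcal/mol at ωB97M-V/def2-TZVP. How does each stand against the geometry's own level? For one of them, set against B3LYP-D3(BJ)/def2-SVP, B3LYP-D3(BJ)/6-31G(d)//B3LYP-D3(BJ)/def2-SVP moves the barrier, counted from the separated molecules, by 0.7 kcal/mol, which counts as about the same, both in electronic energy in the gas phase. For another, set against B3LYP-D3(BJ)/def2-SVP, ωB97X-D/def2-TZVP//B3LYP-D3(BJ)/def2-SVP raises the barrier, counted from the separated molecules, by 9.2 kcal/mol, both in electronic energy in the gas phase.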